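Question: how does the methyleneamino nitrogen of `C=NNC(=O)O` move from nitrogen to oxygen to give `[H]/N=C(\O)ON=C`, and what does the move cost?

Start with the structures as drawn, `C=[N:5][NH:2][C:6](O)=[O:7]>>[H]/[N:2]=[C:6](\O)[O:7][N:5]=C`. N5 carries a methylene group through a double bond and is singly bonded to N2. N2 bears one hydrogen and sits on the carboxyl carbon C6. C6 holds a hydroxyl group and the carbonyl oxygen O7. In the product N5 keeps its methylene group and is attached to O7. Two bonds are exchanged: N2-N5 breaks and N5-O7 forms. Inside the skeleton, N2-C6 rises to a double bond and C6-O7 drops to a single bond. N2, C6 and O7 stand in a row, so with N5 the reacting atoms close a ring of four atoms at the transition state.

What would one expect from these structures alone? The forecaster reasoned that a shift through so small a ring should have poor orbital overlap. It reasoned that lone-pair repulsion between the electronegative atoms would add to the cost. The forecaster thought that neither the hydroxyl group nor the methylene group would help, and it therefore expected a very high barrier. The forecaster judged the product to be much less stable than the carbamate, so the transition state was expected to come late. The forecaster argued that the nitrogen-nitrogen bond should loosen first, since its breaking would free the lone pair on N2 and release N5, and that the nitrogen-oxygen bond would close afterwards. All this was expected to happen in a single stage through one transition state.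

Now along the path, with two conventions fixed beforehand. For the energies, unless something else is named, an energy here is an electronic energy at B3LYP-D3(BJ)/def2-SVP in the gas phase, and a barrier is counted from the minimum at the reactant end of the path. For the bonds, by bond order is meant the Wiberg bond order in the IAO basis, by charge the IAO charge.

The place to look at the reactant end is the gap between N5 and O7 and the bond that still holds N5 on N2. The calculation gives that at 1% of the stretch of the path in which the bonds change the electronic energy at B3LYP-D3(BJ)/def2-SVP in the gas phase is 10.7 kcal/mol above the minimum at the reactant end of the path, with N5-O7 at 2.58 Å (bond order 0.01), N2-N5 at 1.43 Å (1.00).

Next comes the top of the path. Where does it lie? The calculation finds that the transition state lies at 63% of the stretch of the path in which the bonds change. There at 63% of the stretch of the path in which the bonds change the electronic energy at B3LYP-D3(BJ)/def2-SVP in the gas phase is 83.5 kcal/mol above the minimum at the reactant end of the path, with N5-O7 at 2.01 Å (bond order 0.41), N2-N5 at 2.12 Å (0.39). The calculation also notes that at the transition state, N5-O7 is less advanced than N2-N5. On the position of the saddle point, the blind forecast that the transition state would be late does not hold: judged by how far the bond changes have come, the transition state is central.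

How high is it? The calculation gives a barrier of 83.5 kcal/mol in electronic energy above the minimum at the reactant end of the path at B3LYP-D3(BJ)/def2-SVP in the gas phase. On the same geometries the second method gives a barrier of 85.3 kcal/mol in electronic energy above the minimum at the reactant end of the path at ωB97M-V/def2-TZVP//B3LYP-D3(BJ)/def2-SVP in the gas phase. On the height, the blind forecast of 55.0 kcal/mol for the barrier in electronic energy above the minimum at the reactant end of the path at B3LYP-D3(BJ)/def2-SVP in the gas phase came out 28.5 kcal/mol too low.

Do the two bonds to N5 change one after the other? According to the calculation, N2-N5 reaches half of its change at 58% of the stretch of the path in which the bonds change, and N5-O7 reaches half of its change at 67% of that stretch. On the sequence, the blind forecast that N2-N5 would change before N5-O7 along the path has the numbers leaning its way: they put N2-N5 ahead, though not by enough on every measure for a firm call. On the shape of the path, the forecast that the path would run in one stage holds: along the path the bonds change in one stage.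

What remains is the product end, where the same two distances from N5 are the thing to inspect. The calculation gives that at 98% of the stretch of the path in which the bonds change the electronic energy at B3LYP-D3(BJ)/def2-SVP in the gas phase is 50.5 kcal/mol above the minimum at the reactant end of the path, with N5-O7 at 1.54 Å (bond order 0.89), N2-N5 at 2.41 Å (0.02).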